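The forecaster's first thought, seeing `C[C:1]([CH3:5])=N` and `C[NH:9]N` side by side, would be that this exchange should cost a great deal. Let us put the pieces on the board before we retell that reasoning. In the reactants, C1 is the imine carbon and carries the methyl carbon C5; N9 is the methyl-bearing nitrogen of the hydrazine and carries H9. In the products, `[H]/N=[C:1](/C)[N:9](C)N` and `[CH4:5]`, N9 sits on C1 and the former H9 sits on C5. So N9-C1 forms, H9-C5 forms, N9-H9 breaks and C5-C1 breaks, and the reacting atoms make a ring of four atoms at the transition state.

Now the reasoning toward the barrier. The forecaster reasoned that four atoms sharing electrons in so small a ring would be costly. It reasoned that the hydrogen would have to go to a carbon and not to a heteroatom. The forecaster argued that the departing methyl carbon could stabilise neither a negative nor a positive charge as it separates. The forecaster judged that the imine nitrogen would help only slightly by taking up electron density. From all this it expected a very high barrier.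

Then the geometry. The forecaster pictured C5-C1 as already stretched beyond an ordinary single bond. It expected H9-C5 to be still long, since the hydrogen was thought to sit between two centres with its bond to nitrogen not yet released. The forecaster assumed that forming and breaking would be advanced to a like degree, so that the transition state should be central.

The energies are electronic energies at B3LYP-D3/TZVP in the gas phase, each side as the set optimised it, each molecule on its own: the energies and the saddle point come from the RGD1 data set, which assigned the saddle point to this reaction with a trained classifier and reports no path followed from it at a DFT level. Ours are the bond orders (Wiberg, IAO basis) and the IAO charges, at B3LYP-D3(BJ)/def2-SVP on the set's geometries.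

We begin with the geometry of the ring. For the bond that hands the hydrogen to the methyl group, the optimised saddle point has H9-C5 measuring 1.91 Å at the transition state. On that distance, the forecast of 1.45 Å for H9-C5 was 0.46 Å too short. The carbon-carbon bond comes next, and here we find C5-C1 measuring 2.41 Å. The forecast of 2.15 Å for C5-C1 was 0.26 Å too short. The other two sides of the ring complete the drawing, with N9-C1 measuring 1.59 Å and N9-H9 measuring 1.07 Å.

How far has each bond come in bond order? For the two bonds at C1: C5-C1 stands at 73% of its change in bond order, and N9-C1 stands at 67% of its change in bond order. For the two bonds at H9: N9-H9 stands at 24% of its change in bond order, and H9-C5 stands at 15% of its change in bond order. Two comparisons can be written beside this: C5-C1 is further along than H9-C5 at the transition state, and at the transition state, N9-C1 is further along than N9-H9. Over the whole ring, the four forming and breaking bonds have made 45% of their change in bond order on average at the transition state. As to where the saddle point stands between the two sides, the blind forecast that the transition state would be central holds: this is a central transition state.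

That leaves the energies, and we take the two that frame the step before the climb itself. Between the two sides the calculation gives a -10.8 kcal/mol reaction energy. For the back reaction we write down an 81.2 kcal/mol reverse barrier above the separate products. In the forward direction the computed value is a 70.3 kcal/mol barrier above the separate reactants. Against this number, the blind forecast of 66.0 kcal/mol for the barrier was 4.3 kcal/mol too low.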